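`C[S:7]C(F)(F)F.CC(C)[C:5](=[O:9])[O:8][OH:1]`

Which of the bonds S7-O1, H1-O9, O1-H1 and O1-O8 have to be made, and which broken, in `C[S:7]C(F)(F)F.CC(C)[C:5](=[O:9])[O:8][OH:1]>>C[S@@:7](C(F)(F)F)=[O:1].CC(C)[C:5]([OH:9])=[O:8]`?

As drawn, from left to right, this step is an oxidation of a sulfide or thiophene at sulfur by a peracid.

Two bonds form: S7-O1 and H1-O9. Two bonds break: O1-H1 and O1-O8. The remaining pair stays between the same atoms, with a new order: O8-C5 rises to a double bond and C5-O9 drops to a single bond.

What surrounds the reacting atoms on the sulfur side? The sulfide `C[S:7]C(F)(F)F` is a neutral molecule in which S7 has two bonds, both to carbon. One goes to a methyl group and the other to a trifluoromethyl group, so three fluorine atoms stand on the carbon attached directly to S7. Neither group has a bond in the list of changes.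

What surrounds them on the peracid side? In `CC(C)[C:5](=[O:9])[O:8][OH:1]`, C5 bears an isopropyl group, a double bond to O9 and a single bond to O8. O8 is joined to O1, and O1 carries H1. The reacting atoms of this molecule therefore form an open chain, with O9 attached to its carbon end and H1 at its other end.

Where do O1 and H1 end up? They part company. O1 goes to sulfur and H1 goes to O9, the oxygen at the far side of C5, while O8 and O9 both stay on C5.

What is new in the products? In `C[S@:7](=[O:1])C(F)(F)F`, S7 bears O1, drawn with a double bond, beside its two carbon groups, and the structure is drawn with a defined configuration at S7. In the carboxylic acid `CC(C)[C:5](=[O:8])[OH:9]`, O9 carries the former H1 and O8 is the carbonyl oxygen.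

Both barriers are electronic energies in the gas phase, counted from the separated molecules, on geometries from B3LYP-D3(BJ)/def2-SVP. At B3LYP-D3(BJ)/def2-SVP this step's barrier is 13.0 kcal/mol, at B3LYP-D3(BJ)/def2-TZVP 12.5 kcal/mol: a move by -0.5 kcal/mol. Eight of ten of the 56 steps of its class computed alike show a move between -0.8 kcal/mol and +2.1 kcal/mol, with a median of +0.6 kcal/mol: this step lies inside that span. A next step of this class computed alike: its barrier at B3LYP-D3(BJ)/def2-SVP plus the class's median, give or take 1.5 kcal/mol, is what to expect at B3LYP-D3(BJ)/def2-TZVP: it held in eight of ten or more of these steps. On this step itself 13.0 kcal/mol with the median added gives 13.6 kcal/mol, 1.1 kcal/mol from the 12.5 kcal/mol at B3LYP-D3(BJ)/def2-TZVP: within that allowance.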